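The bonds that have to break and the bonds that have to become double carry the atom labels of this reaction: `COc1cccc([C@:2]2(C)[CH2:6][C:1](=O)[O:7]2)c1>>COc1cccc([C:2](C)=[CH2:6])c1.O=[C:1]=[O:7]`. As drawn, from left to right, this step is a loss of carbon dioxide from a beta-lactone ([2+2] cycloreversion to an alkene).

C6-C1 breaks and C2-O7 breaks. These two ring bonds share no atom. The other two ring bonds stay as links between the same atoms: C6-C2 rises to a double bond, and O7-C1 rises to a double bond.

The starting molecule is one neutral species built around a four-membered ring of three carbons and one oxygen. C1 is the carbonyl carbon of the lactone. It is joined to the ring oxygen O7 on one side and to the methylene carbon C6 on the other, and its carbonyl oxygen lies outside the ring and carries no label. C2 stands between O7 and C6 and is the stereocentre of the molecule. Its two remaining groups are a methyl group and an aryl ring, a benzene ring with a methoxy group meta to C2. C6 bears two hydrogens beside its two ring neighbours. O7 has no substituent beyond C1 and C2. The methyl group, the aryl ring and the methoxy group hold none of the bonds that change in this step.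

Two molecules come out of the one ring. The first is an alkene with a new double bond C6-C2: C6 is now a methylene end, while C2 bears the methyl group and the aryl ring and has ceased to be a stereocentre. The second is carbon dioxide, where C1 bears two double bonds to oxygen, the new one being O7-C1.

B3LYP-D3(BJ)/def2-SVP for energies, geometries and harmonic frequencies alike, an ideal gas at 298.15 K and 1 atm; in this class one molecule passes through the saddle point, and barriers count from the reactant at its lowest located minimum. A Gibbs free energy of activation adds to the electronic barrier the changes in zero-point energy, thermal enthalpy and, times minus the temperature, entropy. In electronic energy 30.1 kcal/mol, in free energy 27.7 kcal/mol: this reaction's correction comes to -2.4 kcal/mol. The entropy term alone comes to -0.7 kcal/mol: a single molecule keeps its translation and nearly all its rotation on the way to the saddle point. 170 reactions counted for the class: a median correction of -2.9 kcal/mol, four in five between -3.4 kcal/mol and -2.3 kcal/mol; here it lies inside that range. A margin of 0.6 kcal/mol around the electronic barrier less 2.9 kcal/mol took in at least four in five of these reactions: keep it for a further reaction. For this reaction the median correction gives 27.2 kcal/mol, the computed barrier 27.7 kcal/mol: a gap of 0.5 kcal/mol, inside the margin.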